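Look at the two molecules on the board before you think about anything else: `[CH2:8]=[CH:2][CH2:1][B:5](OC)OC` and `[O:4]=[CH:9]CC(F)F`. What sits on the reacting atoms? In the first, the boron B5 carries two methoxy groups and a methylene, C1. C1 is joined to C2, and C2 is double-bonded to a terminal methylene, C8. In the second, the aldehyde carbon C9 is double-bonded to O4 and carries one hydrogen and a chain ending in a difluoromethyl group.

Now the step as drawn: `CO[B:5](OC)[CH2:1][CH:2]=[CH2:8].FC(F)C[CH:9]=[O:4]>>CO[B:5](OC)[O:4][C@@H:9](CC(F)F)[CH2:8][CH:2]=[CH2:1]`. Which bonds change? Read the labels across the arrow. C8-C9 forms, B5-O4 forms, and C1-B5 breaks. C2-C1 rises to a double bond, C8-C2 drops to a single bond, and O4-C9 drops to a single bond. So the boron ends up on oxygen, and the terminal methylene of the product is C1. The step drawn here, read from left to right, is an allylboration of an aldehyde.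

Where was the saddle point found? The saddle point and the minima on both sides were optimised at B3LYP-D3(BJ)/def2-SVP in the gas phase, and at the saddle point the reacting atoms form a ring of six atoms, a boat. The two other levels, M06-2X/6-31G(d) and PBE0-D3(BJ)/def2-SVP, are single points on those geometries. That leaves two open questions for you. How high is the barrier at each level? And how far does the number differ from one level to the next? You need the convention before any number. Unless something else is named, an energy here is an electronic energy at B3LYP-D3(BJ)/def2-SVP in the gas phase, and a barrier is counted from the separated molecules.

Begin with the shifts, taking the levels in the order just named. What does the first of the others do to the barrier? Set against B3LYP-D3(BJ)/def2-SVP, M06-2X/6-31G(d)//B3LYP-D3(BJ)/def2-SVP moves the barrier, counted from the separated molecules, by 0.1 kcal/mol, which counts as about the same, both in electronic energy in the gas phase. Now the second of them, on the same saddle point. Set against B3LYP-D3(BJ)/def2-SVP, PBE0-D3(BJ)/def2-SVP//B3LYP-D3(BJ)/def2-SVP lowers the barrier, counted from the separated molecules, by 2.0 kcal/mol, both in electronic energy in the gas phase. What, then, are the barriers themselves? With the saddle point and the minima on both sides kept as optimised at B3LYP-D3(BJ)/def2-SVP, the barrier in electronic energy above the separated molecules in the gas phase comes to 6.3 kcal/mol at B3LYP-D3(BJ)/def2-SVP, 6.4 kcal/mol at M06-2X/6-31G(d) and 4.3 kcal/mol at PBE0-D3(BJ)/def2-SVP.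

Now the reaction energies, in the same order of levels. The step comes out with a reaction energy of -49.0 kcal/mol in electronic energy between the separate, relaxed molecules of the two sides at B3LYP-D3(BJ)/def2-SVP in the gas phase. Next in line stands a reaction energy of -53.6 kcal/mol in electronic energy between the separate, relaxed molecules of the two sides at M06-2X/6-31G(d)//B3LYP-D3(BJ)/def2-SVP in the gas phase. The third entry is a reaction energy of -51.3 kcal/mol in electronic energy between the separate, relaxed molecules of the two sides at PBE0-D3(BJ)/def2-SVP//B3LYP-D3(BJ)/def2-SVP in the gas phase.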